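In `[CH2:7]=[O+:1][O-:5].Fc1ccccc1C[OH:9]>>Fc1ccccc1C[O:9][CH2:7][O:1][OH:5]`, C7-O9 forms, O5-H9 forms and O9-H9 breaks. As drawn, from left to right, this step is an addition of the O-H bond of a single water or alcohol molecule across a carbonyl oxide, computed in the gas phase.

Two molecules come in. The carbonyl oxide is `[CH2:7]=[O+:1][O-:5]`, a chain of three heavy atoms: C7 carries two hydrogens and a double bond to O1, O1 carries the positive formal charge, and O5, at the end of the chain, carries the negative one. The alcohol is `[OH:9]Cc1ccccc1F`, a benzyl alcohol: O9 holds H9 on one side and a benzylic methylene on the other, and that methylene stands on a benzene ring whose neighbouring ring carbon bears a fluorine.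

One molecule comes out, `[OH:5][O:1][CH2:7][O:9]Cc1ccccc1F`, a hydroperoxide with no formal charges in its drawing. C7-O1 drops to a single bond. C7 is now a methylene carbon between two oxygens, O9 and O1. O9 has become an ether oxygen, bridging the benzylic methylene and C7. O5 closes the chain, bonded to O1 and H9.

The comparison is of electronic energies in the gas phase; reaction energies are differences between the separate, relaxed molecules of the two sides; the geometries come from B3LYP-D3(BJ)/def2-SVP and stay the same at both levels. At B3LYP/def2-SVP this step's reaction energy is -50.9 kcal/mol; at B3LYP-D3(BJ)/def2-SVP it is -55.8 kcal/mol, a shift of -4.9 kcal/mol. Within the class, over 95 counted steps, the median shift is -4.5 kcal/mol and eight of ten fall between -6.9 kcal/mol and -2.8 kcal/mol; this step is among those counted and lies inside that span. With a further step of this class in hand, the class's rule gives that step's reaction energy at B3LYP-D3(BJ)/def2-SVP as the one at B3LYP/def2-SVP less 4.5 kcal/mol, with a margin of 2.4 kcal/mol (how far that span reaches from its median); that margin is on the change of level alone. Worked on this step, -50.9 kcal/mol less 4.5 kcal/mol makes -55.4 kcal/mol; the calculation at B3LYP-D3(BJ)/def2-SVP has -55.8 kcal/mol, a gap of 0.4 kcal/mol, inside the margin.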